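What could the forecaster see, and what was hidden from it? It saw the two drawn structures, `[O:9]=[N:7][C:3](=[CH2:6])[NH2:1]` on one side and `[O-:9][N+:7](=[C:3]=[CH2:6])[NH2:1]` on the other, together with the bonds that change. It saw no length, no bond order and no energy from the calculation.

The drawn structures already say a good deal. The amino nitrogen N1 sits on C3 in the reactant and on N7 in the product. C3-N1 breaks and N1-N7 forms, while C3 and N7 stay joined throughout. N1, C3 and N7 therefore make a three-membered ring at the saddle point, and O9 and C6 stand outside that ring. In the product N7 carries a formal positive charge and O9 a formal negative one. C3 ends up between two double bonds, and N7-O9 drops from a double bond to a single bond.

From this the forecaster reasoned that the amino group would have to pass through a bridged arrangement, bound in part to both C3 and N7. It reasoned that such a bridge should be costly, because a strong bond to carbon would have to be given up before the weaker bond between the two nitrogens could pay for it. The forecaster judged the charge-separated product to be less stable than the conjugated reactant, so it expected a step that costs energy. It concluded that the saddle point should then look like the product, and that its position on the path would be late. The forecaster pictured the bond from C3 to N1 as strongly stretched there, and it pictured the new bond from N1 to N7 as the tighter of the two.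

What has to be known before anything else? The geometry of the bridge, starting with the departing bond. The optimised minimum on the reactant side has C3-N1 at 1.36 Å at the reactant end of the path. At the saddle point the same distance appears as C3-N1 at 1.94 Å at the transition state. On this distance, the forecast of 1.88 Å for C3-N1 was 0.06 Å too short, which counts as a hit.

How close has N1 come to its new partner? The saddle point shows N1-N7 at 1.89 Å, and the finished bond is found as N1-N7 at 1.45 Å at the product end of the path. The blind forecast of 1.72 Å for N1-N7 at the transition state was 0.17 Å too short.

Lengths alone do not tell how much bonding is left in the bridge, and for that a convention is needed: charges are IAO charges and bond orders are Wiberg bond orders in the IAO basis. The bridge holds a C3-N1 bond order of 0.38 at the transition state and an N1-N7 bond order of 0.48. What do these values mean as shares of the whole change? C3-N1 has covered 70% of the way to its product bond order, and N1-N7 has covered 50% of the way to its product bond order. In the calculation, C3-N1 is further along than N1-N7 at the transition state. The atoms outside the ring take part as well, with an N7-O9 bond order of 1.49 at the transition state and a C3-C6 bond order of 1.84; the ring bond that persists has a C3-N7 bond order of 1.46. Does all of this happen in a single sweep? The computed path answers that along the path the bonds change in one stage, with a synchronicity of 0.84 at the transition state.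

Where on the path does the saddle point then stand? The figure to consult is the mean progress: on average the two forming and breaking bonds stand at 60% of their change in bond order at the transition state. Concerning the position, the blind forecast that the transition state would be late does not hold: the transition state is central.

Now the energies, and with them a second convention: energies are given in electronic energy at B3LYP-D3(BJ)/def2-SVP in the gas phase, unless something else is named, and a barrier is counted from the minimum at the reactant end of the path. What does the step cost from end to end? The two minima are separated by a reaction energy of 45.1 kcal/mol in electronic energy between the minima at the two ends of the path at B3LYP-D3(BJ)/def2-SVP in the gas phase. How high is the bridge when other functionals are applied to the same geometries? One of them returns a 94.0 kcal/mol barrier in electronic energy above the minimum at the reactant end of the path at M06-2X/def2-TZVP//B3LYP-D3(BJ)/def2-SVP in the gas phase. The other yields a 93.0 kcal/mol barrier in electronic energy above the minimum at the reactant end of the path at ωB97M-V/def2-TZVP//B3LYP-D3(BJ)/def2-SVP in the gas phase. At the level of the geometry itself the climb comes out as an 88.8 kcal/mol barrier in electronic energy above the minimum at the reactant end of the path at B3LYP-D3(BJ)/def2-SVP in the gas phase. For the height of the bridge, the blind forecast of 50.0 kcal/mol for the barrier in electronic energy above the minimum at the reactant end of the path at B3LYP-D3(BJ)/def2-SVP in the gas phase was 38.8 kcal/mol too low.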